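`[H]/N=[CH:8]\[NH:6]/[C:1](N)=[C:4](\C)N`

The question is which bonds change in this step of one open-chain molecule, and what correction its barrier carries. The ring of atoms in which the bonds change, four atoms at the saddle point, is C1, C4, C8 and N6 of the step `[H]/N=[CH:8]\[NH:6]/[C:1](N)=[C:4](\C)N>>[H]/N=[CH:8]\[C@@:4](C)(N)/[C:1](N)=[N:6]/[H]`. The steps classed with this one are steps that start from one molecule, taken from two public data sets and computed anew; they share one pattern of bonds with it: a carbon-carbon bond forms, a carbon-nitrogen bond breaks, a carbon-nitrogen single bond becomes a double bond and a carbon-carbon double bond becomes a single bond. The sorting looks at the changing bonds and at which of them share an atom, at nothing beyond in the molecule; the members hold up to 10 non-hydrogen atoms.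

In the reactant, N6 bears one hydrogen and links C8 to C1. C8 is an imine carbon, with one hydrogen and a double bond to a nitrogen that bears a hydrogen of its own. C1 and C4 share the carbon-carbon double bond; C1 carries an amino group besides N6, and C4 carries an amino group and a methyl group. C4 and C8 are joined in the reactant only through C1 and N6. In the step, N6-C8 breaks and C4-C8 forms. N6-C1 rises to a double bond, and C1-C4 drops to a single bond. What is new in the product is a stereocentre at C4, which bears C1, C8, the amino group and the methyl group, and an amidine carbon at C1, with its amino group and a double bond to N6.

The two barriers are taken from the minimum at the reactant end of the path; one level serves throughout, B3LYP-D3(BJ)/def2-SVP in the gas phase, for geometries and harmonic frequencies too; in this class one molecule passes through the saddle point. A barrier with zero-point energy is the electronic barrier plus the change in the energy that vibrations retain at absolute zero. -2.2 kcal/mol: that is the correction of this step, whose barrier is 53.0 kcal/mol in electronic energy and 50.8 kcal/mol with zero-point energy. 194 steps of the class are counted: their median correction is -2.3 kcal/mol, and four of five run from -3.1 kcal/mol to -1.6 kcal/mol; this step's correction lies inside that range. An estimate for a further step of the class: its electronic barrier with 2.3 kcal/mol taken off, give or take 0.8 kcal/mol; at least four counted steps in five bear that out. What the median correction gives here, 50.7 kcal/mol, misses the computed 50.8 kcal/mol by 0.1 kcal/mol: inside the margin.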